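We start at the reactant end of the path, with each partner as drawn and every bond in its place: `C[CH:7]=[N+:2]=[N-:5].CCO[C:4]#[CH:6]>>CCO[C:4]1=[CH:6][C@@H:7](C)[N:2]=[N:5]1`. As drawn, from left to right, this step is a 1,3-dipolar cycloaddition of a diazo compound to an alkyne.

Let us take the left side slowly. In the diazo compound, C7 bears a methyl group and one hydrogen and is joined to N2, which is joined in turn to the terminal N5. N2 carries the formal plus charge and N5 the formal minus charge. In the alkyne, C4 bears the ethoxy group through its oxygen and C6 bears one hydrogen.

Now the right side. Two bonds form: C7-C6 and N5-C4. Let us note what pairs with what: C7 goes to C6, the carbon with the hydrogen, and N5 goes to C4, the carbon with the ethoxy group. The ring that closes has five atoms, and we can walk round it on the board: C7, N2, N5, C4, C6. N2 gains no new partner; it stays between C7 and N5. C7-N2 drops to a single bond. C6-C4 is drawn triple on the left and double on the right. C7 ends up with four different neighbours: the methyl group, a hydrogen, N2 and C6.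

Two things are open for us: where the transition state lies and how high it stands. To walk the path we need our conventions on the board. The setting, unless another is named: electronic energy, B3LYP-D3(BJ)/def2-SVP, the gas phase, with a barrier measured from the complex of the two partners. Also, by bond order is meant the Wiberg bond order in the IAO basis. The path runs in one stage.

Let us keep our eyes on C7-C6 and N5-C4. The point at 2% of the stretch of the path in which the bonds change has an electronic energy at B3LYP-D3(BJ)/def2-SVP in the gas phase of 10.5 kcal/mol above the complex of the two partners, with 2.55 Å for C7-C6 (bond order 0.07), 2.73 Å for N5-C4 (0.05).

Where does the transition state lie? 24% of the stretch of the path in which the bonds change lies before the transition state.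

How far have the two forming bonds changed at that saddle point? The two forming bonds have made 23% of their change in bond order at the transition state, on average: by that measure (under 40% early, over 60% late) it is early; where it lies on the way, in per cent of the stretch, is another measure.

How high does it stand? The calculation finds a barrier of 16.3 kcal/mol in electronic energy above the complex of the two partners at B3LYP-D3(BJ)/def2-SVP in the gas phase. Right beside it stands a barrier of 18.7 kcal/mol in electronic energy above the complex of the two partners at ωB97M-V/def2-TZVP//B3LYP-D3(BJ)/def2-SVP in the gas phase.

Back to C7-C6 and N5-C4. The point at 25% of the stretch of the path in which the bonds change has an electronic energy at B3LYP-D3(BJ)/def2-SVP in the gas phase of 16.2 kcal/mol above the complex of the two partners, with 2.23 Å for C7-C6 (bond order 0.30), 2.50 Å for N5-C4 (0.21).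

The path goes on beyond the point at 25% of that stretch: the energy there is still 76.8 kcal/mol above the minimum at the product end of the path. On the board we write down a reaction energy of -60.6 kcal/mol in electronic energy between the minima at the two ends of the path at B3LYP-D3(BJ)/def2-SVP in the gas phase.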